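`CC(C)(C)C(=O)[N:7]=[S@@:5](C)[CH2:4][CH:8]=[CH2:9]`

Two bonds have to change for this step to happen: C9-N7 has to form and C4-S5 has to break. Here is the reaction as drawn, with the reacting atoms numbered: `CC(C)(C)C(=O)[N:7]=[S@@:5](C)[CH2:4][CH:8]=[CH2:9]>>CC(C)(C)C(=O)[N:7]([CH2:9][CH:8]=[CH2:4])[S:5]C`. As drawn, from left to right, this step is a [2,3] rearrangement of an allyl sulfilimine to an N-allyl sulfenamide.

One molecule goes in and one comes out, and it holds the same atoms. In the reactant, S5 carries a methyl group, is doubly bonded to N7 and holds the allyl chain at C4. That chain runs from C4 through C8 to C9, and its double bond stands between C8 and C9. N7 carries the carbonyl group with its tert-butyl end. The reactant is drawn with a defined configuration at S5, and the product has none at that atom.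

In the product, N7 has three single bonds: to the carbonyl carbon, to S5 and to C9. S5 keeps its methyl group and has lost its link to C4. The chain is now held at C9, and C4 is the bare terminal carbon of the alkene. C8-C4 rises to a double bond and C9-C8 drops to a single bond. The methyl, carbonyl and tert-butyl groups stand on both sides as drawn.

The drawing tells a chemist what has to move. It leaves open where the hard part of the path lies and what it costs.

What follows is electronic energy at B3LYP-D3(BJ)/def2-SVP in the gas phase wherever nothing else is named, with each barrier counted from the minimum at the reactant end of the path. By bond order is meant the Wiberg bond order in the IAO basis.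

Where does the transition state lie? The transition state comes at 47% of the stretch of the path in which the bonds change. Now watch N7 with C9, and C4 with S5. 50% into the stretch of the path in which the bonds change, the electronic energy at B3LYP-D3(BJ)/def2-SVP in the gas phase stands at 13.5 kcal/mol above the minimum at the reactant end of the path; C9-N7 is 2.21 Å long (bond order 0.34), C4-S5 is 2.50 Å long (0.33).

How high is the climb? It comes out as a 13.5 kcal/mol barrier in electronic energy above the minimum at the reactant end of the path at B3LYP-D3(BJ)/def2-SVP in the gas phase. Next to it stands a 24.3 kcal/mol barrier in electronic energy above the minimum at the reactant end of the path at ωB97M-V/def2-TZVP//B3LYP-D3(BJ)/def2-SVP in the gas phase.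

Do C9-N7 and C4-S5 change together, or one after the other? Along the path C9-N7 lags behind C4-S5.

Now look again at N7 with C9, and at C4 with S5. 97% into the stretch of the path in which the bonds change, the electronic energy at B3LYP-D3(BJ)/def2-SVP in the gas phase stands at 6.0 kcal/mol below the minimum at the reactant end of the path; C9-N7 is 1.53 Å long (bond order 0.91), C4-S5 is 2.86 Å long (0.04). At 97% of that stretch the path is not yet at its end: the energy there lies 15.3 kcal/mol above the minimum at the product end of the path. The calculation gives a reaction energy of -21.3 kcal/mol in electronic energy between the minima at the two ends of the path at B3LYP-D3(BJ)/def2-SVP in the gas phase. Oxidised sulfur needs a larger basis than def2-SVP. B3LYP-D3(BJ)/def2-SVP puts this step's reaction energy too low: on the same geometries ωB97M-V/def2-TZVP gives -15.0 kcal/mol.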